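A: Start with the drawing, `N/[C:2](O)=[N:7]\C[C:9](=O)[OH:3]`. C2 carries an amino group and a hydroxyl group and is doubly bonded to N7. N7 is joined through a methylene group to C9, the carbon of a carboxylic acid, and O3 is the hydroxyl oxygen of that acid.

B: And the product?

A: `N[C:2](O)([N:7]1C[C:9]1=O)[OH:3]`. C9-N7 forms, which closes a ring of three atoms: N7, the methylene carbon and C9, with the carbonyl oxygen still on C9. C9-O3 breaks and C2-O3 forms, so the hydroxyl group moves from the acid carbon to C2. C2-N7 drops to a single bond. C2 ends with four single bonds: to the amino group, to two hydroxyl groups and to N7.

B: So the reacting atoms C2, N7, C9 and O3 make a ring of four atoms at the transition state. What would one expect from the structures alone?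

A: The forecaster reasoned that attack of N7 on C9 should open the events, with O3 still held by C9. It thought that the bond from C9 to O3 would lengthen only once C9 had become tetrahedral. O3 was then expected to swing across to C2. The forecaster pictured a stage of addition and then a stage of oxygen transfer, both through a single saddle point.

B: And the place of the saddle point, and its height?

A: The forecaster judged that the small ring and the lost conjugation at C2 and at the acid group should make the product costly. It inferred that the transition state would sit late. On the same grounds it expected a very high barrier.

B: Then follow the path. What conventions apply?

A: For the energies, the level is B3LYP-D3(BJ)/def2-SVP in the gas phase and the energies are given in electronic energy, unless something else is named; a barrier is counted from the minimum at the reactant end of the path. For the bonds, bond orders are Wiberg bond orders in the IAO basis.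

B: Where do N7, C9 and O3 stand at the reactant end of the stretch?

A: The calculation gives this much: at 1% of the stretch of the path in which the bonds change the electronic energy at B3LYP-D3(BJ)/def2-SVP in the gas phase is 33.0 kcal/mol above the minimum at the reactant end of the path, with C9-N7 at 2.01 Å (bond order 0.12), C2-O3 at 2.36 Å (0.02), C9-O3 at 1.39 Å (0.99).

B: Next I want the top of the path. Where is it?

A: By the calculation, the transition state lies at 52% of the stretch of the path in which the bonds change. As to its character, the blind forecast that the transition state would be late does not hold: judged by how far the bond changes have come, the transition state is central.

B: What about the two bonds at C9 at that place?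

A: There, at the transition state, C9-O3 and C9-N7 are about equally far along.

B: And their sequence along the whole path?

A: For the ring closure, C9-N7 reaches half of its change at 42% of the stretch of the path in which the bonds change. For the departing hydroxyl group, C9-O3 reaches half of its change at 43% of that stretch. For its arrival at C2, C2-O3 reaches half of its change at 54% of that stretch. On the sequence: the blind forecast that C9-N7 would change before C9-O3 along the path stays open: the calculation does not settle it.

B: Does the path show separate phases?

A: On that, the forecast that the path would run in two stages does not hold: along the path the bonds change in one stage.

B: Now the product end. Look at the ring bond and at where O3 has come to rest.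

A: The calculation shows that at 99% of the stretch of the path in which the bonds change the electronic energy at B3LYP-D3(BJ)/def2-SVP in the gas phase is 54.9 kcal/mol above the minimum at the reactant end of the path, with C9-N7 at 1.39 Å (bond order 1.02), C2-O3 at 1.44 Å (0.90), C9-O3 at 2.41 Å (0.02).

B: How high is the top?

A: The calculation gives a barrier of 77.6 kcal/mol in electronic energy above the minimum at the reactant end of the path at B3LYP-D3(BJ)/def2-SVP in the gas phase. With the second functional it gives a barrier of 76.1 kcal/mol in electronic energy above the minimum at the reactant end of the path at ωB97M-V/def2-TZVP//B3LYP-D3(BJ)/def2-SVP in the gas phase.

B: And the verdict on the height?

A: Here the blind forecast of 52.0 kcal/mol for the barrier in electronic energy above the minimum at the reactant end of the path at B3LYP-D3(BJ)/def2-SVP in the gas phase came out 25.6 kcal/mol too low.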